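Notes to self on the ring contraction `C[c:7]1o[n:2][c:6](N)[c:8]1C>>C[C:7]12O[N:2]1[C:6](N)=[C:8]2C`. What the forecaster could see: the two drawn structures, the list of bonds that change, and the method and medium. What it could not see: any energy, any length, any bond order from the calculation.

Reading the structures. The reactant `C[c:7]1o[n:2][c:6](N)[c:8]1C` is a five-membered ring holding an oxygen, N2, C6, C8 and C7. C6 bears the amino group, while C7 and C8 each bear a methyl group. The oxygen sits between C7 and N2. In the product `C[C:8]1=[C:6](N)[N:2]2O[C:7]12C` the C7-N2 bond forms, which gives a three-membered ring of C7, oxygen and N2 fused to a four-membered ring of C7, N2, C6 and C8. As drawn, no bond breaks.

Now the forecast. The forecaster reasoned that the cost would come from giving up the delocalization of the five-membered ring and from building two small fused rings. It thought the amino group would stabilize the reactant more than the product, and it thought this group would give no help to the approach of C7 toward N2. The forecaster judged that the methyl groups would be spectators. The forecaster concluded that no easy route was on offer, so it expected a very high barrier and a product lying high above the reactant. From such a climb it expected a transition state that would look like the product. The new bond should then be advanced but still longer than a normal single bond.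

Next, what the calculation gives, geometry before energy. On the course of the path, the path runs in one stage. The saddle point has C7-N2 at 1.87 Å at the transition state, and the finished bond stands with C7-N2 at 1.45 Å at the product end of the path. A word on definitions: by bond order is meant the Wiberg bond order in the IAO basis, by charge the IAO charge, at B3LYP-D3(BJ)/def2-SVP. For the new bond the calculation gives a C7-N2 bond order of 0.42 at the transition state, and C7-N2 stands at 36% of its change in bond order. Around the four-membered ring it gives a C7-C8 bond order of 1.05, a C6-C8 bond order of 1.44 and a C6-N2 bond order of 1.08. The charges on the two atoms that join are worth noting too. The calculation puts a charge of 0.20 e on C7 at the reactant end of the path and a charge of -0.21 e on N2. At the saddle point it puts a charge of 0.43 e on C7 at the transition state and a charge of -0.35 e on N2.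

Then the energies. The convention for these notes: unless something else is named, an energy here is an electronic energy at ωB97M-V/def2-TZVP on geometries from B3LYP-D3(BJ)/def2-SVP in the gas phase, and a barrier is counted from the minimum at the reactant end of the path. The calculation gives a barrier of 88.7 kcal/mol in electronic energy above the minimum at the reactant end of the path at ωB97M-V/def2-TZVP//B3LYP-D3(BJ)/def2-SVP in the gas phase. For the whole step it gives a reaction energy of 65.3 kcal/mol in electronic energy between the minima at the two ends of the path at ωB97M-V/def2-TZVP//B3LYP-D3(BJ)/def2-SVP in the gas phase.

Verdicts, item by item. On the height of the climb, the blind forecast of 70.0 kcal/mol for the barrier in electronic energy above the minimum at the reactant end of the path at ωB97M-V/def2-TZVP//B3LYP-D3(BJ)/def2-SVP in the gas phase came out 18.7 kcal/mol too low. On where the saddle point lies along the path, the blind forecast that the transition state would be late does not hold: the transition state is early. On the length of the new bond, the blind forecast of 1.85 Å for C7-N2 at the transition state came out 0.02 Å too short, which counts as a hit.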